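In `O=C(C(F)(F)F)[CH:9]=[CH2:2].C[C:1](=[O:10])[O:8][OH:3]>>O=C(C(F)(F)F)[C@H:9]1[CH2:2][O:3]1.C[C:1]([OH:10])=[O:8]`, the bonds to be made are C2-O3, C9-O3 and H3-O10, and the bonds to be broken are O3-H3 and O3-O8. As drawn, from left to right, this step is an epoxidation of an alkene by a peracid (the Prilezhaev reaction). O3 leaves O8 and ends up bonded to both C2 and C9, and a three-membered ring stands in the product `O=C([C@H:9]1[CH2:2][O:3]1)C(F)(F)F`. H3 passes from O3 to O10, and the acid `C[C:1](=[O:8])[OH:10]` remains. As drawn, C2-C9 drops to a single bond, C1-O10 drops to a single bond, and O8-C1 rises to a double bond.

Where do the structures of this step come from? The saddle point and the minima on both sides were optimised at B3LYP-D3(BJ)/def2-SVP in the gas phase. Every other level here is a single point on those geometries.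

How high is the barrier at the level of the geometry, and what energy belongs to the whole step? Unless something else is named, an energy here is an electronic energy at B3LYP-D3(BJ)/def2-SVP in the gas phase, and a barrier is counted from the separated molecules. The step has a barrier in electronic energy above the separated molecules at B3LYP-D3(BJ)/def2-SVP in the gas phase that comes to 16.0 kcal/mol. The calculation finds for the whole step a reaction energy of -42.6 kcal/mol in electronic energy between the separate, relaxed molecules of the two sides at B3LYP-D3(BJ)/def2-SVP in the gas phase.

What do the other levels make of the same structures? Take one functional after another, beginning with B3LYP/def2-SVP. This single point yields a barrier in electronic energy above the separated molecules at B3LYP/def2-SVP//B3LYP-D3(BJ)/def2-SVP in the gas phase that comes to 19.3 kcal/mol. For the whole step it gives a reaction energy of -42.7 kcal/mol in electronic energy between the separate, relaxed molecules of the two sides at B3LYP/def2-SVP//B3LYP-D3(BJ)/def2-SVP in the gas phase. Going from B3LYP-D3(BJ)/def2-SVP to B3LYP/def2-SVP//B3LYP-D3(BJ)/def2-SVP, in electronic energy in the gas phase, raises the barrier, counted from the separated molecules, by 3.4 kcal/mol.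

What happens with another functional on the same basis set? Here the step has a barrier in electronic energy above the separated molecules at PBE0-D3(BJ)/def2-SVP//B3LYP-D3(BJ)/def2-SVP in the gas phase that comes to 18.7 kcal/mol. The whole step carries a reaction energy of -48.1 kcal/mol in electronic energy between the separate, relaxed molecules of the two sides at PBE0-D3(BJ)/def2-SVP//B3LYP-D3(BJ)/def2-SVP in the gas phase. Going from B3LYP-D3(BJ)/def2-SVP to PBE0-D3(BJ)/def2-SVP//B3LYP-D3(BJ)/def2-SVP, in electronic energy in the gas phase, raises the barrier, counted from the separated molecules, by 2.8 kcal/mol.

The basis set is the next question: what does PBE0-D3(BJ)/def2-TZVP give for the same structures? This single point yields a barrier in electronic energy above the separated molecules at PBE0-D3(BJ)/def2-TZVP//B3LYP-D3(BJ)/def2-SVP in the gas phase that comes to 20.5 kcal/mol. Its figure for the whole step is a reaction energy of -46.0 kcal/mol in electronic energy between the separate, relaxed molecules of the two sides at PBE0-D3(BJ)/def2-TZVP//B3LYP-D3(BJ)/def2-SVP in the gas phase. Going from B3LYP-D3(BJ)/def2-SVP to PBE0-D3(BJ)/def2-TZVP//B3LYP-D3(BJ)/def2-SVP, in electronic energy in the gas phase, raises the barrier, counted from the separated molecules, by 4.5 kcal/mol.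

One level remains, M06-2X/6-31G(d), with a functional and a basis set of its own. What does it give? The step has a barrier in electronic energy above the separated molecules at M06-2X/6-31G(d)//B3LYP-D3(BJ)/def2-SVP in the gas phase that comes to 29.1 kcal/mol. Its figure for the whole step is a reaction energy of -49.0 kcal/mol in electronic energy between the separate, relaxed molecules of the two sides at M06-2X/6-31G(d)//B3LYP-D3(BJ)/def2-SVP in the gas phase. Going from B3LYP-D3(BJ)/def2-SVP to M06-2X/6-31G(d)//B3LYP-D3(BJ)/def2-SVP, in electronic energy in the gas phase, raises the barrier, counted from the separated molecules, by 13.1 kcal/mol.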